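`O=[c:4]1[o:3][c:2](-c2ccc(Oc3ccccc3)s2)[n:9][s:7]1`

The bonds to be broken are C2-O3 and S7-C4, and no bond is made between atoms that start apart, in the reaction `O=[c:4]1[o:3][c:2](-c2ccc(Oc3ccccc3)s2)[n:9][s:7]1>>O=[C:4]=[O:3].c1ccc(Oc2ccc([C:2]#[N+:9][S-:7])s2)cc1`. The reactant is a five-membered ring, drawn neutral, that runs C2, O3, C4, S7, N9 and back to C2. C4 is a carbonyl carbon: it bears an oxygen outside the ring and stands between O3 and S7. C2 stands between O3 and N9 and carries the substituent, a thiophene ring joined through the carbon next to its sulfur, while the other carbon next to that sulfur bears a phenoxy group. Cutting the ring at the two named bonds leaves two fragments. One fragment is C4 with its two oxygens, O3 among them; C4-O3 rises to a double bond, and the fragment is carbon dioxide, `O=C=O`. The other fragment keeps the chain C2, N9, S7 and the whole substituent: it is the nitrile sulfide `[S-:7][N+:9]#[C:2]c1ccc(Oc2ccccc2)s1`. As drawn, C2-N9 is a triple bond there, N9 bears a formal positive charge and S7 a formal negative one, and N9 is the single neighbour left to S7. The thiophene ring and the phenoxy group pass through the step with none of their bonds changed. The step thus turns one neutral ring into a neutral triatomic molecule and a chain with separated formal charges.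

Each number in a solvent rests on single points at the gas-phase geometries, in electronic energy at B3LYP-D3(BJ)/def2-SVP, and is set against the gas phase; the barrier is counted from the minimum at the reactant end of the path; up to 0.5 kcal/mol counts as about the same. For this step the calculation gives a barrier of 33.4 kcal/mol in the gas phase. Acetonitrile lowers the barrier by 2.5 kcal/mol in the conductor-like model and lowers it by 2.3 kcal/mol in SMD. Toluene lowers the barrier by 1.3 kcal/mol in the conductor-like model and lowers it by 1.5 kcal/mol in SMD. Of the two solvents in the conductor-like model, acetonitrile gives the lower barrier, by 1.2 kcal/mol. By charge is meant the IAO charge. The labelled atoms are C2, O3, C4, S7 and N9, the ring atoms of the reactant as drawn; at them C2-O3 and S7-C4 break, C4-O3 rises to a double bond and C2-N9 becomes the triple bond of the product. The labelled atoms bear 0.21 e less charge, whatever its sign, at the transition state than at the reactant end of the path. In every 100 steps computed alike whose labelled atoms bear over 0.10 e less charge, signs aside, at the transition state, acetonitrile in the conductor-like model lowers the barrier in 31, raises it in 34 and leaves it about the same in 35: this step belongs to the 31 with the lower barrier; in SMD acetonitrile lowers this step's barrier.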